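`CS[C:4]([O:1][CH2:2][C:6](OC(C)=O)=[CH2:3])=[S:8]>>CS[C:4](=[O:1])[S:8][CH2:3][C:6](OC(C)=O)=[CH2:2]`

`COC[C:6](=[CH2:3])[CH2:2][O:1][C:4](SC)=[S:8]>>COC[C:6]([CH2:3][S:8][C:4](SC)=[O:1])=[CH2:2]`

Read from left to right, both reactions drawn here are of one class: each is a [3,3] rearrangement of an O-allylic thiono compound to the S-allylic thiolo compound, drawn as one step.

Between the two structures one thing is changed: the group on C6, an acetoxy group in the acetoxy member and a methoxymethyl group in the methoxymethyl member. In the acetoxy member the oxygen of that group is bonded straight to C6; in the methoxymethyl member a methylene carbon stands between C6 and the methoxy oxygen. Each starting material is a methyl xanthate: C4 carries a methylthio group, a double bond to S8 and a single bond to O1, and O1 is joined through the methylene C2 to C6, the inner carbon of an alkene whose outer end is the methylene C3. In both reactions the S8-C3 bond forms and the O1-C2 bond breaks. C4-O1 rises to a double bond, S8-C4 drops to a single bond, C2-C6 rises to a double bond and C6-C3 drops to a single bond. The changed group sits on C6, which forms and breaks no bond to a new partner, and C6 stands next to C2 and C3, the carbons where those two bonds break and form. Each product is a dithiocarbonate: C4 has a double bond to O1 and single bonds to S8 and the methylthio sulfur, and S8 is joined through C3 to C6, whose alkene ends in C2.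

No lower barrier is named where the two lie within 1.0 kcal/mol; either member's barrier starts from the reactant at its lowest located minimum; every barrier below is computed at B3LYP-D3(BJ)/def2-SVP in the gas phase; both kinds of energy are computed on one set of geometries, optimised at B3LYP-D3(BJ)/def2-SVP, with the harmonic frequencies from there; a free energy here means 298.15 K and an ideal gas at 1 atm for every molecule. Each member's transition state is a boat; the chair paths are not compared here.

The barriers in electronic energy are 25.7 kcal/mol for the acetoxy member and 26.7 kcal/mol for the methoxymethyl member; at 1.0 kcal/mol apart the two are too close to call.

In free energy one finds a barrier of 25.8 kcal/mol for the acetoxy member and of 24.3 kcal/mol for the methoxymethyl member; the methoxymethyl member's is the lower by 1.5 kcal/mol.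

With the change of the kind of energy the acetoxy member's barrier moves by +0.1 kcal/mol and the methoxymethyl member's by -2.4 kcal/mol; the gap between the two, counted as the methoxymethyl member's barrier less the acetoxy member's, changes from +1.0 kcal/mol to -1.5 kcal/mol, by 2.5 kcal/mol.

With 143 pairs of 121 reactions of this class counted, the same change of the kind of energy moves a barrier by 0.8 kcal/mol in the median and a pair's gap by 0.5 kcal/mol, sizes without sign; eight of ten gaps move by 1.1 kcal/mol or less; where the gap is called in electronic energy, in 79 pairs, the order holds in free energy in 61, turns in none and is too close to call in 18; the count takes in this pair too.

For a further pair of this class, the gap in free energy is estimated as the gap in electronic energy, plus or minus 1.1 kcal/mol in eight cases of ten; a single barrier moves further, though by less than twice as much: 0.8 kcal/mol in the median against 0.5 kcal/mol; how true the harmonic treatment is lies outside these numbers.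

This pair's gap moves by 2.5 kcal/mol, beyond the allowance of 1.1 kcal/mol; in electronic energy the two are too close to call; in free energy the methoxymethyl member has the lower barrier.

How often such an estimate holds was counted on some computed cases of the class; for further cases it may hold less often.

Outside that comparison, on the same geometries, the more reliable ωB97M-V/def2-TZVP gives electronic barriers of 32.9 kcal/mol for the acetoxy member and 31.3 kcal/mol for the methoxymethyl member. By those values the methoxymethyl member has the lower barrier.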